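`Cc1ccc(N=[C:9]=[N:1]C)cc1.C[C:8](=[O:5])[OH:6]`

On the left of the drawing, C9 stands between two nitrogens and is joined to each by a double bond. One of them, N1, carries a methyl group; the other has no label and carries a benzene ring, which has a methyl group para to that nitrogen. The second molecule is acetic acid: C8 carries a methyl group, a double bond to O5 and a single bond to O6, and O6 carries H6. The step as drawn is `Cc1ccc(N=[C:9]=[N:1]C)cc1.C[C:8](=[O:5])[OH:6]>>Cc1ccc(/N=[C:9](/[NH:1]C)[O:5][C:8](C)=[O:6])cc1`. The step drawn here, read from left to right, is an addition of a carboxylic acid to a carbodiimide over a ring of six, giving the O-acylisourea.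

The left side holds two separate molecules, `C[N:1]=[C:9]=Nc1ccc(C)cc1` and `C[C:8](=[O:5])[OH:6]`, and the right side holds one, `C[NH:1]/[C:9](=N/c1ccc(C)cc1)[O:5][C:8](C)=[O:6]`. Two bonds are new on the product side. C9-O5 forms, which ties the carbonyl oxygen of the acid to the central carbon of the carbodiimide. N1-H6 forms as well: H6 passes from O6 to N1, so O6-H6 breaks. N1-C9 drops to a single bond, and N1 now carries its methyl group, the former H6 and C9. O5-C8 drops to a single bond, and C8-O6 rises to a double bond, which makes O6 the carbonyl oxygen of the acetyl group in the product. In the product, C9 has three neighbours: N1, O5 and the nitrogen that bears the benzene ring, to which it is double-bonded. O5 is the link between C9 and C8.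

The geometries come from B3LYP-D3(BJ)/def2-SVP and stay the same at both levels; electronic energies in the gas phase are used throughout; each reaction energy is taken between the separate, relaxed molecules of the two sides. This step's reaction energy reads -15.3 kcal/mol at B3LYP/def2-SVP and -20.7 kcal/mol at B3LYP-D3(BJ)/def2-SVP; the shift is -5.4 kcal/mol. Over 71 counted steps of this class, the shift has its median at -5.4 kcal/mol; -6.2 kcal/mol to -4.8 kcal/mol holds eight of ten; among those counted, this step lies inside that span. Given a further step of the class, take 5.4 kcal/mol off the value at B3LYP/def2-SVP, and the result estimates that step's reaction energy at B3LYP-D3(BJ)/def2-SVP, allowing 0.8 kcal/mol, that span's farthest reach from its median; the margin tells how well the one level can stand in for the other in this class, not how accurate either is. Worked on this step, -15.3 kcal/mol less 5.4 kcal/mol makes -20.7 kcal/mol: the value at B3LYP-D3(BJ)/def2-SVP, to the tenth; the rule aside, 5.4 kcal/mol separates the value at B3LYP/def2-SVP from the value at B3LYP-D3(BJ)/def2-SVP.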